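In the step `OC[C@H]1O[C@@H](OCCCc2cc(O)c(O)c(OC[CH:1]=[CH2:9])[c:7]2)[C@H](O)[C@@H](O)[C@@H]1O>>OC[C@H]1O[C@@H](OCCCc2cc(O)c(O)c3[c:7]2[C@@H:1]([CH2:9])CO3)[C@H](O)[C@@H](O)[C@@H]1O`, how far apart do C1 and C7 stand at the saddle point, and how high does the barrier lie?

The step is a closure of a five-membered ring by an aryl radical onto an allyl group.

The answer begins with the drawn structures. In the reactant, C7 is a carbon of the benzene ring that carries the unpaired electron and no substituent. One ring neighbour of C7 bears the oxygen of the allyl ether, and the other bears the three-carbon chain that runs to the sugar. The allyl group hangs from that oxygen through a methylene group, and its double bond joins C1 to the terminal C9. C1 carries one hydrogen in both structures.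

Which bonds have to change? In the product, C7 and C1 are bonded, and the unpaired electron sits on C9, now a methylene group on C1. One bond forms, C1-C7, and none breaks. C9-C1 becomes a single bond.

Two questions stand open for the transition state. How close are C1 and C7 there, and how far has C9-C1 moved from its double-bond length? For the double bond, the reactant geometry has C9-C1 at 1.33 Å at the reactant end. The two bonds in question appear as C1-C7 measuring 2.32 Å in the transition state and C9-C1 measuring 1.35 Å at the saddle. For comparison, the optimised structure has C1-C7 of length 1.53 Å in the path's last minimum and C9-C1 measuring 1.48 Å at the end of the path.

What does this geometry cost in energy? In what comes next, energies are gas-phase electronic energy, counted from the path's first minimum. The structures and energies were computed with OrbMol v2, a neural network potential. The calculation returns a barrier of 1.8 kcal/mol. And where does the step finish? It comes out with a reaction energy that comes to -34.9 kcal/mol between the two end minima. The path was traced from a single starting conformer. The potential mimics ωB97M-V/def2-TZVPD.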